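`C[N@@+:1](CC#N)([CH2:5][C:3]#[CH:7])[O-:9]`

C7-O9 to make, C5-N1 to break: those are the two bonds you read off this drawing, `C[N@@+:1](CC#N)([CH2:5][C:3]#[CH:7])[O-:9]>>C[N:1](CC#N)[O:9][CH:7]=[C:3]=[CH2:5]`. The step drawn here, read from left to right, is a [2,3] shift of propargylamine N-oxides to O-allenyl hydroxylamines. What do you have on the left? A tertiary amine oxide, with a formal plus charge on N1 and a formal minus charge on O9. N1 also carries a methyl group and a cyanomethyl group, and it is a stereocentre as drawn. What stands on the right? A hydroxylamine whose oxygen, O9, bears an allenyl chain. Now follow the three-carbon chain through the drawing. On the left you meet it at C5, a methylene carbon on N1, and C3 and C7 make up the alkyne, with C7 the terminal carbon and its one hydrogen. On the right, O9 holds C7, and C5 is the methylene end of the allene. And the carbon-carbon bonds? C7-C3, a triple bond on the left, is a double bond on the right, and C3-C5 rises to a double bond. Where are the formal charges on the right? There are none: N1 and O9 are both neutral. A single level serves throughout, B3LYP-D3(BJ)/def2-SVP in the gas phase, for geometries and harmonic frequencies too; a reaction energy here is the product side's energy less the reactant side's, taken between the reactant and the product, each at its lowest located minimum; the class is one in which one molecule becomes another; each species counts as an ideal gas at 1 atm, 298.15 K; what is called the entropy term is minus the temperature times the change of entropy: plus where entropy is lost, minus where it is gained. This step has an electronic reaction energy of -23.4 kcal/mol; in free energy it stands at -25.2 kcal/mol: a correction of -1.8 kcal/mol. By itself the entropy term is -1.4 kcal/mol: no molecule is gained or lost, so almost none of the free motion becomes vibration, or vibration free motion; the rest of the correction, -0.4 kcal/mol, is zero-point energy and thermal enthalpy. Taking every class together, over 17,607 computed steps in which one molecule becomes another, none larger than 26 non-hydrogen atoms, the corrections have their median at +0.1 kcal/mol; -1.6 kcal/mol to +3.1 kcal/mol holds four in five; for any such step of a class not counted here the rule by the count of molecules lets the electronic reaction energy stand as the estimate; margin 3.0 kcal/mol. The 36 steps counted for this class have their median correction at -1.8 kcal/mol, and four in five of the corrections lie between -2.7 kcal/mol and -1.6 kcal/mol; the step told here stands inside that range. On a further step of the class the estimate of the reaction energy in free energy is its electronic reaction energy less 1.8 kcal/mol, with a margin of 0.9 kcal/mol (how far that range reaches from its median: at least four in five of the counted steps stay within that margin); the margins told here describe the correction's spread, not the reaction energy's accuracy. Worked on this step, the rule by the count of molecules keeps -23.4 kcal/mol; the calculation has -25.2 kcal/mol; the two lie 1.8 kcal/mol apart, inside the count's margin of 3.0 kcal/mol. With the class's median, -23.4 kcal/mol less 1.8 kcal/mol, the estimate for this step, -25.2 kcal/mol, meets the computed value to the tenth; on this step the class's rule is the closer of the two. This step's electronic reaction energy is better taken from ωB97M-V/def2-TZVP, which on the same geometries gives -18.2 kcal/mol.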